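Which bonds change in the step `C/[N:1]=[N+:8](\C)[N-:6]c1cc(F)cc(F)c1.C[C:7]#[CH:5]>>C[N:1]1[N:8](C)[N:6](c2cc(F)cc(F)c2)[CH:5]=[C:7]1C`, and how high is its barrier? As drawn, from left to right, this step is a 1,3-dipolar cycloaddition of an azimine to an alkyne.

In the azimine `C/[N:1]=[N+:8](\C)[N-:6]c1cc(F)cc(F)c1` three nitrogens stand in a chain: N1, N8 and N6. N1 carries a methyl group and is joined to N8 by a double bond. N8, the middle nitrogen, carries the other methyl group and the formal positive charge. N6 carries the formal negative charge and a difluorophenyl group: a benzene ring bonded to N6 through one carbon, with a fluorine on each of the two meta carbons. The alkyne `C[C:7]#[CH:5]` is propyne, with a triple bond between C7 and C5. C7 carries a methyl group, and C5, the terminal carbon, carries a hydrogen.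

The reacting ends are N1 and N6 of the chain and the two carbons of the triple bond. N1 bonds to the carbon with the methyl group: N1-C7 forms. N6 bonds to the carbon with the hydrogen: N6-C5 forms. N1-N8 drops to a single bond, and C7-C5 drops to a double bond. At the saddle point the reacting atoms N1, N8, N6, C5 and C7 form a ring of five atoms.

The new ring in the product `C[C:7]1=[CH:5][N:6](c2cc(F)cc(F)c2)[N:8](C)[N:1]1C` has five members, three nitrogens and two carbons, and the drawing carries no formal charges. N1 now bears a methyl group and a bond to C7; N6 bears the difluorophenyl group and a bond to C5.

Both barriers are electronic energies in the gas phase, counted from the separated molecules, on geometries from B3LYP-D3(BJ)/def2-SVP. From M06-2X/def2-TZVP to ωB97M-V/def2-TZVP this step's barrier goes from 15.8 kcal/mol to 15.3 kcal/mol: by -0.5 kcal/mol. For that change the class's median is -0.9 kcal/mol over 255 steps computed alike; eight of ten lie between -1.7 kcal/mol and -0.2 kcal/mol; this step lies inside that span. The barrier at M06-2X/def2-TZVP with the class's median added came within 0.8 kcal/mol of the barrier at ωB97M-V/def2-TZVP in eight of ten or more of these steps: allow for as much on a next step of the class. Held against this step: the sum, 14.9 kcal/mol, lies 0.4 kcal/mol from the barrier at ωB97M-V/def2-TZVP, 15.3 kcal/mol: inside the allowance.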